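Which bonds have to be made and broken in this step, and how high is its barrier?

Start from the bonds, named by their labels in the reaction as drawn: `C[C:6]1=[C:2](F)[CH2:8][N:9]=[N:7][CH2:4]1>>C[C:6]([C:2](F)=[CH2:8])=[CH2:4].[N:9]#[N:7]`. As drawn, from left to right, this step is a retro-Diels-Alder loss of dinitrogen from a 3,6-dihydropyridazine to a diene.

C8-N9 and C4-N7 are the two bonds that break. No bond forms between atoms that are apart in the reactant: every other change is a change of order along bonds that are already there.

The reactant is one six-membered ring of four carbons and two nitrogens. Going round it, one meets C6, C2, C8, N9, N7 and C4, and C4 is bonded back to C6. Two double bonds are drawn in this ring, C2-C6 between carbons and N7-N9 between the nitrogens. C8 and C4 are methylene carbons, each with two hydrogens, and each is joined to one nitrogen. C2 bears the fluorine atom and C6 bears the methyl group. The two halves of the ring differ as drawn: C8 is attached to the fluorine-bearing C2, while C4 is attached to the methyl-bearing C6. C8-N9 and C4-N7 are therefore two different bonds. Neither nitrogen carries a substituent.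

Once C8-N9 and C4-N7 are broken, the ring is open and one molecule has become two. N7-N9 rises to a triple bond, and this pair of atoms is dinitrogen. C8-C2 rises to a double bond, C6-C4 rises to a double bond, and C2-C6 drops to a single bond. The new molecule is an open chain of four carbons with a methylene end at C8 and another at C4, and it keeps the fluorine atom on C2 and the methyl group on C6.

Both barriers count from the reactant at its lowest located minimum, at B3LYP-D3(BJ)/def2-SVP in the gas phase, with geometries and harmonic frequencies of that level; in this class one molecule passes through the saddle point. Added here is the change in zero-point energy, the energy that a molecule's vibrations keep even at absolute zero. A correction of -2.0 kcal/mol leads from 10.7 kcal/mol in electronic energy to 8.7 kcal/mol with zero-point energy. Four in five of 337 counted reactions of the class show a correction from -2.0 kcal/mol to -1.6 kcal/mol, median -1.8 kcal/mol. For a further reaction of the class: its electronic barrier less 1.8 kcal/mol, margin 0.2 kcal/mol: enough in at least four of five counted reactions. For this reaction the median correction gives 8.9 kcal/mol, the computed barrier 8.7 kcal/mol: a gap of 0.2 kcal/mol, inside the margin.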